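When the step drawn below reaches its saddle point, how far has each bond at the migrating hydrogen come? The reaction is `Brc1ccc([N+:9](=[CH2:6])[CH-:8]/[CH:7]=[CH:4]\[CH3:3])cc1>>Brc1ccc([N:9]([CH3:6])/[CH:8]=[CH:7]\[CH:4]=[CH2:3])cc1`. The step drawn here, read from left to right, is a [1,6] shift of hydrogen from a methyl group, cis to the dipole on the far carbon of the vinyl group, to the methylene end of a vinyl azomethine ylide, giving an N-methyl-1-aminodiene. In the reactant, N9 bears a formal positive charge and a double bond to C6, while C8, its other chain neighbour, bears a formal negative charge. C8 is joined to C7, C7 and C4 share a double bond, and C3 is the methyl carbon on C4, holding H3. The bromophenyl ring stays on N9 on both sides of the arrow, and the product carries no formal charges. Only one bond forms, H3-C6, and only one breaks, H3-C3. The skeleton must reorganise as well: C3-C4 and C7-C8 each rise to a double bond, whereas C4-C7 and N9-C6 each drop to a single bond.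

Three questions are open. What are the two distances to H3 at the saddle point, how far has each bond travelled, and where on the path does that point lie? By bond order is meant the Wiberg bond order in the IAO basis, by charge the IAO charge. For reference, the two ends of the path have H3-C3 measuring 1.12 Å at the reactant end of the path and H3-C6 measuring 1.10 Å at the product end of the path. The saddle point itself has lengths of 1.57 Å for H3-C6 and 1.25 Å for H3-C3 at the transition state. These distances go with an H3-C6 bond order of 0.31 and an H3-C3 bond order of 0.63. H3-C6 has covered 28% of the way to its product bond order, and H3-C3 has covered 29% of the way to its product bond order. Is one of the two bonds ahead of its partner? At the transition state, H3-C3 and H3-C6 are about equally far along. On average the two forming and breaking bonds stand at 29% of their change in bond order at the transition state, and the saddle point is early. The path has a single stage.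

What has happened along the skeleton at this point? For the two bonds drawn double in the product, the optimised structure has a C3-C4 bond order of 1.26 at the transition state and a C7-C8 bond order of 1.40. For the two drawn double in the reactant, it has a C4-C7 bond order of 1.50 and an N9-C6 bond order of 1.22. How much charge does the migrating atom carry in transit? The calculation assigns H3 with a charge of 0.13 e at the reactant end of the path and H3 with a charge of 0.14 e at the transition state.

How high is this saddle point? The level is B3LYP-D3(BJ)/def2-SVP in the gas phase, the energies are given in free energy (low modes after Grimme, 1 atm) and a barrier is counted from the reactant at its lowest located minimum, unless something else is named. On that footing, the step requires a barrier of 5.1 kcal/mol in free energy (low modes after Grimme, 1 atm) above the reactant at its lowest located minimum at B3LYP-D3(BJ)/def2-SVP in the gas phase. Where does the step end? Its balance is a reaction energy that comes to -24.1 kcal/mol in free energy (low modes after Grimme, 1 atm) between the reactant and the product, each at its lowest located minimum at B3LYP-D3(BJ)/def2-SVP in the gas phase.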